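In `CC[C:2]#[N+:8][CH2-:7].C=CC[CH:3]=[CH2:5]>>C=CC[C@@H:3]1[CH2:7][N:8]=[C:2](CC)[CH2:5]1`, the bonds that have to be made are C2-C5 and C7-C3, and the drawing marks none as broken. As drawn, from left to right, this step is a 1,3-dipolar cycloaddition of a nitrile ylide to an alkene. In the ylide, C2 carries an ethyl group and is triply bonded to N8, which bears the formal positive charge. N8 is singly bonded to the methylene carbon C7, which bears the formal negative charge. The other molecule has two carbon-carbon double bonds separated by one methylene group. Its reacting double bond is C5-C3: C5 is a methylene end with two hydrogens, and C3 bears one hydrogen and an allyl group. The two new bonds close a five-membered ring of C2, C5, C3, C7 and N8. In that ring C5-C3 drops to a single bond, C2 and N8 share a double bond, and the formal charges are gone. C3 is now a stereocentre bearing the allyl group as its substituent. Counted from the separated molecules: electronic energies, gas phase, geometries from B3LYP-D3(BJ)/def2-SVP throughout. From B3LYP-D3(BJ)/def2-SVP to ωB97M-V/def2-TZVP this step's barrier goes from 3.6 kcal/mol to 6.6 kcal/mol: by +3.0 kcal/mol. The moves of 250 steps computed alike in its class have the median +2.9 kcal/mol; between +2.4 kcal/mol and +3.5 kcal/mol fall eight of ten moves: this step lies inside that span. What carries over to a next step computed alike is the barrier at B3LYP-D3(BJ)/def2-SVP plus the class's median, with an allowance of 0.6 kcal/mol, as an estimate of the barrier at ωB97M-V/def2-TZVP: among the steps counted the allowance covered eight of ten or more. The bare distance between this step's two barriers is 3.0 kcal/mol; the sum with the median is 6.5 kcal/mol, 0.1 kcal/mol the distance left: within the allowance. This step is one of the 250 steps counted.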